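`C=CC[N+:8](=[CH2:2])[O-:3].C/[CH:7]=[CH:5]/C(F)(F)F>>C=CC[N:8]1[CH2:2][C@H:5](C(F)(F)F)[C@@H:7](C)[O:3]1`

`C=CC[N+:8](=[CH2:2])[O-:3].CO/[CH:5]=[CH:7]/C>>C=CC[N:8]1[CH2:2][C@H:5](OC)[C@@H:7](C)[O:3]1`

One class holds both reactions shown: taken from left to right as drawn, either one is a 1,3-dipolar cycloaddition of a nitrone to an alkene.

One change separates these two: the group on C5 is a trifluoromethyl group in the trifluoromethyl member and a methoxy group in the methoxy member. Left-hand side, both members: two separate molecules. One is the nitrone, with a double bond between C2 and N8, a positive formal charge on N8, and O3 on N8 with a negative formal charge. The other is an alkene with a double bond between C5 and C7, a methyl group on C7 and the varied group on C5. Right-hand side, both members: one neutral molecule, built on a five-membered ring of N8, C2, C5, C7 and O3. C2-C5 forms and O3-C7 forms, and these are the two new bonds. C2-N8 drops to a single bond, and so does C5-C7. The formal charges on N8 and O3 are gone. Position of the varied group: on the left-hand side it stands directly on C5, an atom of the alkene double bond. On the right-hand side it stands on C5 again, now a ring carbon bonded to C2 and C7. The atom joined to C5 is oxygen in the methoxy member and carbon in the trifluoromethyl member.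

Lower means more negative or less positive, and a lower member is named only where the two differ by more than 1.0 kcal/mol; at neither level is a structure relaxed again: reactants and products stand as optimised at B3LYP-D3(BJ)/def2-SVP; both reaction energies are defined alike: the difference between the separate, relaxed molecules of the two sides, with the left-hand side subtracted; the four reaction energies are electronic energies, computed for the gas phase.

For the reaction energy at B3LYP/def2-SVP the calculation returns -27.9 kcal/mol for the trifluoromethyl member and -23.2 kcal/mol for the methoxy member: a difference of 4.7 kcal/mol, and the trifluoromethyl member lies lower.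

The trifluoromethyl member has a reaction energy of -35.6 kcal/mol at B3LYP-D3(BJ)/def2-SVP, the methoxy member one of -30.4 kcal/mol: a difference of 5.2 kcal/mol, and the trifluoromethyl member lies lower.

The difference, the methoxy member's reaction energy less the trifluoromethyl member's, is what a formal exchange would cost or give: the methoxy member's reaction forwards together with the trifluoromethyl member's backwards.

Putting B3LYP-D3(BJ)/def2-SVP in place of B3LYP/def2-SVP shifts the trifluoromethyl member's reaction energy by -7.7 kcal/mol and the methoxy member's by -7.2 kcal/mol; the difference reads +4.7 kcal/mol at B3LYP/def2-SVP and +5.2 kcal/mol at B3LYP-D3(BJ)/def2-SVP and so changes by 0.5 kcal/mol.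

From 353 reactions of this class 286 pairs were formed and counted: the median sizes are 6.9 kcal/mol for the shift of a reaction energy and 0.7 kcal/mol for the change of a difference; in eight pairs out of ten the change stays at 1.4 kcal/mol or less; a lower member can be named at B3LYP/def2-SVP in 188 pairs: at B3LYP-D3(BJ)/def2-SVP the same member is lower in 165, the other in 2, and the call is too close in 21; that count includes this pair.

Given a further pair from this class, the difference at B3LYP/def2-SVP serves as the estimate at B3LYP-D3(BJ)/def2-SVP, to within 1.4 kcal/mol eight times out of ten; of the 188 ranked pairs the ranking survives in 165; the 0.7 kcal/mol of a difference compares with 6.9 kcal/mol for a reaction energy on its own: at least double; the accuracy of either level is not what these counts test.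

This pair: a change of 0.5 kcal/mol in the difference, within the 1.4 kcal/mol that covers eight pairs in ten; and the trifluoromethyl member keeps the lower reaction energy from B3LYP/def2-SVP to B3LYP-D3(BJ)/def2-SVP.

How often such an estimate holds was counted on some computed cases of the class; for further cases it may hold less often.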